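Read from the structures as drawn, `C/[N+:8]([O-:2])=[CH:4]/C#N.C[C:1](C)=[N:9]C1CC1>>C[N:8]1[O:2][N:9](C2CC2)[C:1](C)(C)[C@@H:4]1C#N` places a hydrogen and a cyano group on C4, and a methyl group and O2 on N8.

As drawn, from left to right, this step is a 1,3-dipolar cycloaddition of a nitrone to an imine. This way round is one of two ways in which these two partners could add; calculation alone does not settle which way such partners take in an experiment.

The nitrone carries a formal positive charge on N8 and a formal negative charge on O2, and C4-N8 is drawn as a double bond. In the imine, C1 bears two methyl groups and is doubly bonded to N9, which bears the cyclopropyl group. Two bonds form: C4-C1 joins the two carbon termini, and O2-N9 joins the nitrone oxygen to the imine nitrogen. C4-N8 drops to a single bond, and C1-N9 drops to a single bond. The product is a neutral five-membered ring with no formal charges. In it, C1 bears C4, N9 and its two methyl groups, while C4 is a stereocentre bearing the hydrogen and the cyano group. The transition state in the calculation is endo, with the cyclopropyl group on N9 pointing to the side of N8.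

The geometries come from B3LYP-D3(BJ)/def2-SVP; the barriers, electronic energies in the gas phase, count from the separated molecules. At B3LYP-D3(BJ)/def2-SVP this step's barrier is 29.1 kcal/mol, at B3LYP-D3(BJ)/def2-TZVP 34.7 kcal/mol: a move by +5.6 kcal/mol. In its class the 65 steps computed alike have a median move of +5.2 kcal/mol; eight of ten are found in the span from +4.1 kcal/mol to +6.7 kcal/mol: this step lies inside that span. The B3LYP-D3(BJ)/def2-TZVP barrier of a next step computed alike is estimated from its B3LYP-D3(BJ)/def2-SVP barrier by adding the class's median, and 1.5 kcal/mol is the allowance: no fewer than eight of ten counted steps lay within the allowance. With no median added, this step's two barriers, 29.1 kcal/mol and 34.7 kcal/mol, are 5.6 kcal/mol apart; the median puts the sum at 34.3 kcal/mol, a distance of 0.4 kcal/mol: within the allowance. This step is not among the 65 steps counted.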